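`Fc1ccccc1[C:1]#[N+:4][S-:5].c1csc([C:2]#[CH:9])c1`

An ortho-fluorophenyl group sits on C1 and a thienyl ring sits on C2, while C9 carries just its hydrogen, in the reaction as drawn: `Fc1ccccc1[C:1]#[N+:4][S-:5].c1csc([C:2]#[CH:9])c1>>Fc1ccccc1-[c:1]1[n:4][s:5][c:2](-c2cccs2)[cH:9]1`. As drawn, from left to right, this step is a 1,3-dipolar cycloaddition of a nitrile sulfide to an alkyne. Partner A is `Fc1ccccc1[C:1]#[N+:4][S-:5]`, which bears C1, N4 and S5, and partner B is `[CH:9]#[C:2]c1cccs1`, which bears C2 and C9. In partner A, N4 stands between C1 and S5. In partner B, C2 and C9 are the two alkyne carbons. Two bonds form, C1-C9 and S5-C2. The product has a five-membered ring carrying the fluorophenyl group and the thienyl ring.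

The forecaster pictured C1-C9 and S5-C2 growing out of step. It reasoned that large, diffuse sulfur would form long bonds. It thought that conjugation into the thiophene would soften the contact at C2. S5-C2 should therefore still be quite stretched at the saddle point. C1-C9 should sit at a typical cycloaddition distance. By bond order, C1-C9 was expected to be the further along of the two. The forecaster thought a nitrile sulfide would be a high-energy dipole. Such a dipole should add to a conjugated alkyne over a barrier of no great height.

Now the saddle point itself. The optimised structure there has lengths of 2.25 Å for C1-C9 and 2.87 Å for S5-C2 at the transition state. The forecast of 2.24 Å for C1-C9 is 0.01 Å shorter than the calculated value and counts as a hit. On the sulfur side, the forecast of 2.62 Å for S5-C2 is 0.25 Å shorter than the calculated value. For comparison, the finished ring has C1-C9 at 1.44 Å at the product end of the path and S5-C2 at 1.74 Å.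

How much bonding has appeared at the saddle point? Charges are IAO charges and bond orders are Wiberg bond orders in the IAO basis, at B3LYP-D3(BJ)/def2-SVP. The new contacts show a C1-C9 bond order of 0.25 at the transition state and an S5-C2 bond order of 0.18. The two bonds drawn as triple on the left show a C1-N4 bond order of 2.14 and a C9-C2 bond order of 2.53. On average the two forming bonds stand at 18% of their change in bond order, and this is an early transition state. Along the path the bonds change in one stage. Comparing the two new bonds, the blind forecast that C1-C9 would be further along than S5-C2 at the transition state has the numbers leaning in its favour: they put C1-C9 ahead, though not by enough on every measure for a firm call.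

Next comes what a chemist wants to know before setting up any reaction: how high is the climb? Barriers are counted from the complex of the two partners; unless something else is named they are given in electronic energy, in the gas phase, at PBE0-D3(BJ)/def2-TZVP//B3LYP-D3(BJ)/def2-SVP. The calculation gives a 16.3 kcal/mol barrier in electronic energy above the complex of the two partners at PBE0-D3(BJ)/def2-TZVP//B3LYP-D3(BJ)/def2-SVP in the gas phase. The blind forecast of 12.0 kcal/mol for the barrier in electronic energy above the complex of the two partners at PBE0-D3(BJ)/def2-TZVP//B3LYP-D3(BJ)/def2-SVP in the gas phase lies 4.3 kcal/mol under the calculated value.

What does it cost to bend each partner into shape? The electronic distortion energy of partner A at B3LYP-D3(BJ)/def2-SVP in the gas phase, 12.0 kcal/mol, is larger than that of partner B, 7.9 kcal/mol. The 12.0 kcal/mol of electronic energy to distort partner A, the 7.9 kcal/mol of electronic energy to distort partner B and the electronic interaction energy of -12.8 kcal/mol between them add up to the barrier of 7.1 kcal/mol in electronic energy above the separated molecules at B3LYP-D3(BJ)/def2-SVP in the gas phase.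

And where does the step end? The whole step comes out with a reaction energy in electronic energy between the minima at the two ends of the path at PBE0-D3(BJ)/def2-TZVP//B3LYP-D3(BJ)/def2-SVP in the gas phase that comes to -80.3 kcal/mol.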